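Bonds to make and break in `CCC(=O)/[CH:3]=[CH:9]/[CH2:1][SiH:2](C)C>>CCC(=O)[C@@H:3]([CH:9]=[CH2:1])[SiH:2](C)C`: Si2-C3 is made, Si2-C1 is broken. The step drawn here, read from left to right, is a 1,3-silyl shift of an allylsilane.

The reactant, `CCC(=O)/[CH:3]=[CH:9]/[CH2:1][SiH:2](C)C`, is an open chain with no ring. Reading along it from the left: an ethyl group, then a ketone carbonyl carbon with its oxygen, then C3, C9, C1 and Si2. C3 and C9 share the carbon-carbon double bond, drawn trans, and each of them carries one hydrogen. C3 stands directly on the carbonyl carbon. C1 is a methylene carbon between C9 and the silicon. Si2 carries C1, two methyl groups and one hydrogen.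

Four bonds change, all among the four atoms C3, C9, C1 and Si2. Si2-C3 forms. Si2-C1 breaks. C9-C3 drops to a single bond. C1-C9 rises to a double bond. The two methyl groups and the hydrogen on Si2 stay on Si2, and no hydrogen changes its atom anywhere in the drawing. The ketone and the ethyl group appear the same on both sides.

The product, `[CH2:1]=[CH:9][C@H:3](C(=O)CC)[SiH:2](C)C`, has a terminal vinyl group, with C9 double-bonded to the methylene end C1. Si2 now bears C3 where it bore C1. C3 now bears four different substituents: its hydrogen, the carbonyl carbon, Si2 and C9. So C3 is a stereocentre, drawn in one configuration, and the reactant as drawn has no such centre.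

B3LYP-D3(BJ)/def2-SVP, gas phase, for energies, geometries and harmonic frequencies alike; in this class one molecule passes through the saddle point, and both barriers count from the reactant at its lowest located minimum. The energy that vibrations keep at absolute zero, the zero-point energy, differs between starting point and saddle point: that difference is added. 43.0 kcal/mol in electronic energy, 42.1 kcal/mol with zero-point energy: a correction of -0.9 kcal/mol. Four in five of 145 counted reactions of the class show a correction from -1.3 kcal/mol to -0.9 kcal/mol, median -1.1 kcal/mol. Among these reactions a correction of -1.1 kcal/mol brought the electronic barrier to the one with zero-point energy, within a margin of 0.2 kcal/mol, in at least four cases in five. Here: 41.9 kcal/mol with the median correction, 42.1 kcal/mol by the calculation: 0.2 kcal/mol apart, inside the margin.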